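On the left of `COC(=O)c1ccc([SiH2:3][C:9](C)=[O:6])cc1>>COC(=O)c1ccc([SiH2:3][O:6][C:9]C)cc1`, Si3 bears two hydrogens and a benzene ring, and it is bonded to C9, a carbon that also carries a methyl group and a double bond to O6. As drawn, from left to right, this step is a 1,2-shift of silicon from carbon to oxygen in an acylsilane. The six-membered ring carries a methyl ester group on the carbon para to silicon, and this ester stands outside the set of reacting atoms. Three atoms take part in the bond changes: Si3, C9 and O6. Si3-O6 forms and Si3-C9 breaks, so Si3 passes from C9 to O6. C9-O6 drops to a single bond. O6, a terminal atom on the left, bridges Si3 and C9 on the right. The product is a carbene: C9 has two neighbours, O6 and the methyl carbon, and no hydrogen. Neither side carries a formal charge. Every barrier is taken from the reactant at its lowest located minimum; the level is B3LYP-D3(BJ)/def2-SVP throughout, and the kind of energy is electronic; the structures are the gas-phase ones throughout, and a solvent model is laid on them in single-point calculations. This step has a barrier of 35.0 kcal/mol in the gas phase and one of 36.0 kcal/mol in a conductor-like polarizable continuum model of acetonitrile: a change of +1.0 kcal/mol. In the class as counted, 105 steps, the shift of the barrier has +1.0 kcal/mol as its median and +0.2 kcal/mol to +1.7 kcal/mol as the span of eight in ten; this step is one of the counted; it lies within that span. Where a further step of this class comes in, add 1.0 kcal/mol to the value in the gas phase, and the result estimates that step's barrier in the conductor-like model of acetonitrile, plus or minus 0.8 kcal/mol, the span's greatest distance from the median; such a margin leaves the continuum model's own error aside; with 0.8 kcal/mol of margin on 1.0 kcal/mol, eight cases of ten share the sign of the shift, while its size runs from +0.2 kcal/mol to +1.7 kcal/mol. For the step at hand, 35.0 kcal/mol plus 1.0 kcal/mol gives 36.0 kcal/mol, the very value computed in the conductor-like model of acetonitrile, to the tenth; without the 1.0 kcal/mol of the rule the gap is 1.0 kcal/mol. With the geometries unchanged, a better level, ωB97M-V/def2-TZVP, gives this step a gas-phase barrier of 27.3 kcal/mol.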